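The step, as drawn: `OO[C:3]1([OH:4])N[CH2:6]1.[CH2:9]=[CH2:2]>>OO[C:3](N[CH2:6][CH2:2][CH3:9])=[O:4]`. Its class: steps of two public data sets, computed anew, in which bonds between the same elements form, break and change their order in the same pattern.

Note to self, start with what sits on the reacting atoms. In `OO[C:3]1([OH:4])[CH2:6]N1` the ring has three atoms: C3, C6 and a nitrogen that carries one hydrogen. C3 holds four groups and no hydrogen: the ring nitrogen, the ring carbon C6, a hydroperoxy group and the hydroxyl group O4-H4. So hydroxyl and hydroperoxy share one carbon, and that carbon is also a ring atom. C6 is a methylene, bonded to C3 and to the ring nitrogen. The nitrogen stands next to both C3 and C6, and neither of its ring bonds is among the bonds that change. No bond of the hydroperoxy group changes either. The partner, `[CH2:9]=[CH2:2]`, is ethylene: two methylene carbons, C2 and C9, joined by a double bond, with nothing on them but hydrogen.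

Two bonds form and two break. C6-C3 breaks, and the three-membered ring opens. C6-C2 forms, which joins the old ring methylene to one end of ethylene. O4-H4 breaks and C9-H4 forms, so H4 passes from the hydroxyl oxygen to the other end of ethylene. C3-O4 rises to a double bond, and C2-C9 drops to a single bond. At the saddle point the reacting atoms H4, O4, C3, C6, C2 and C9 form a ring of six atoms. In the product, `[CH3:9][CH2:2][CH2:6]N[C:3](=[O:4])OO`, C3 bears a carbonyl oxygen, and the nitrogen bears a propyl chain that ends in C9.

Geometries from B3LYP-D3(BJ)/def2-SVP; on them electronic energies in the gas phase, barriers from the separated molecules. From B3LYP/def2-SVP to B3LYP-D3(BJ)/def2-SVP this step's barrier goes from 42.4 kcal/mol to 37.2 kcal/mol: by -5.2 kcal/mol. That move has a median of -6.6 kcal/mol in its class (68 steps computed alike) and runs from -8.1 kcal/mol to -5.6 kcal/mol in eight of ten: this step lies over the upper end of that span. Add the class's median to a barrier at B3LYP/def2-SVP: in eight of ten or more of these steps the sum lay within 1.5 kcal/mol of the barrier at B3LYP-D3(BJ)/def2-SVP; on a next step of the class allow for as much. For this step the sum is 35.8 kcal/mol and the barrier at B3LYP-D3(BJ)/def2-SVP 37.2 kcal/mol: 1.4 kcal/mol apart, within the allowance; that allowance is the span's longer side: a step can lie beyond the nearer end of the span and within the allowance; without the median added the miss is 5.2 kcal/mol; this step is one of the 68 steps counted.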